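`C[C:7]#[N+:8][N-:3]/[CH:4]=[C:10](/C(F)F)[CH3:9]`

One bond has to be made, H9-C7, and one has to be broken, H9-C9, in `C[C:7]#[N+:8][N-:3]/[CH:4]=[C:10](/C(F)F)[CH3:9]>>C/[CH:7]=[N:8]/[N:3]=[CH:4]\[C:10](C(F)F)=[CH2:9]`. The step drawn here, read from left to right, is a [1,6] shift of hydrogen from a methyl group, cis to the dipole on the far carbon of the vinyl group, to the nitrile carbon of an N-vinyl nitrile imine, giving an azine. This shift is one of two rival steps of this nitrile imine, and this calculation does not show it to beat the other, ring closure to a 4H-pyrazole.

Read off the drawing, the left-hand structure has C7 bonded to a methyl group and triply bonded to N8, which carries the formal positive charge; N8 is joined to N3, which carries the formal negative charge, and N3 is joined to C4. C4 is double-bonded to C10, and C10 bears the difluoromethyl group and the methyl carbon C9, on which H9 sits. On the right, the former H9 stands on C7, C9 has become a methylene end, and the two formal charges are gone. The chain of heavy atoms stays intact: C7, N8, N3, C4, C10 and C9 are linked in that sequence on both sides, and H9 moves from one end of this chain to the other. C9-C10 rises to a double bond, and C4-N3 rises to a double bond. C10-C4 drops to a single bond. N8-C7 is drawn triple on the left and double on the right.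

For what comes next, energies are given in electronic energy at B3LYP-D3(BJ)/def2-SVP in the gas phase and a barrier is counted from the minimum at the reactant end of the path, unless something else is named. As for the bonds, the bond orders are of Wiberg's kind, in the IAO basis. The path runs in one stage.

The atom to watch along this path is H9, with its distances to C9 and C7. 6% of the way along the stretch of the path in which the bonds change, the electronic energy at B3LYP-D3(BJ)/def2-SVP in the gas phase lies 11.7 kcal/mol above the minimum at the reactant end of the path; H9-C7 measures 1.95 Å (bond order 0.06), H9-C9 measures 1.11 Å (0.89).

How high is the barrier that H9 has to pass on its way from C9 to C7? The calculation gives a 23.4 kcal/mol barrier above the minimum at the reactant end of the path, in electronic energy at B3LYP-D3(BJ)/def2-SVP in the gas phase. Beside it stands a 25.3 kcal/mol barrier above the minimum at the reactant end of the path, in electronic energy at ωB97M-V/def2-TZVP//B3LYP-D3(BJ)/def2-SVP in the gas phase.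

Where does the transition state lie? The transition state comes at 50% of the stretch of the path in which the bonds change. The distances from H9 to C7 and C9 are the ones to read at that point. 50% of the way along the stretch of the path in which the bonds change, the electronic energy at B3LYP-D3(BJ)/def2-SVP in the gas phase lies 23.4 kcal/mol above the minimum at the reactant end of the path; H9-C7 measures 1.36 Å (bond order 0.44), H9-C9 measures 1.35 Å (0.48).

From the point at 50% of that stretch the energy has 40.7 kcal/mol yet to fall to the minimum at the product end of the path. The step as a whole has a -17.3 kcal/mol reaction energy between the minima at the two ends of the path, in electronic energy at B3LYP-D3(BJ)/def2-SVP in the gas phase.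

Is the transition state early, central or late by its bond orders? Early or late is judged here by the bond orders: on average the two forming and breaking bonds have come 49% of their way at the transition state (early under 40%, late over 60%), which makes it central; the place on the way, in per cent of the stretch, is a second measure.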